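How high is the barrier of this step, and which number should I call the barrier?

Let us begin with the drawing and leave the numbers for later: `COC[C:3]1=[C:9](C)[C@:11]2(C)[N:4]=[N:5][C@H:6]1[N:2]=[N:8]2>>COC[c:3]1[cH:6][n:5][n:4][c:11](C)[c:9]1C.[N:2]#[N:8]`. The bridgehead C11 carries a methyl group, and its neighbour C9 carries another. C3 carries the methoxymethyl group and is bonded to the second bridgehead, C6, which carries a hydrogen. Three bridges join C11 and C6: the carbon-carbon double bond C9-C3, the azo unit N5-N4 and the azo unit N8-N2. Two bonds break, C11-N8 and N2-C6, and the N8-N2 unit leaves as dinitrogen. The six-membered ring of C3, C9, C11, N4, N5 and C6 stays behind as the aromatic ring of the product.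

As drawn, from left to right, this step is a retro-Diels-Alder loss of dinitrogen from the bicyclic adduct of an azine and an alkyne.

What could you say from these structures alone? The forecaster reasoned that the two bridge bonds would be weak. It expected the azo bridge to tighten readily into a triple bond. It reasoned that the methyl groups and the methoxymethyl group should lower the barrier a little. The forecaster expected an easy step. It also expected a strong driving force from the new aromatic ring and from dinitrogen.

Now we need a convention for the count: the level is ωB97M-V/def2-TZVP//B3LYP-D3(BJ)/def2-SVP in the gas phase, the energies are given in electronic energy and a barrier is counted from the reactant at its lowest located minimum, unless something else is named. For this saddle point the calculation has a 3.4 kcal/mol barrier above the reactant at its lowest located minimum, in electronic energy at ωB97M-V/def2-TZVP//B3LYP-D3(BJ)/def2-SVP in the gas phase. The blind forecast of 12.0 kcal/mol for the barrier in electronic energy above the reactant at its lowest located minimum at ωB97M-V/def2-TZVP//B3LYP-D3(BJ)/def2-SVP in the gas phase was 8.6 kcal/mol too high.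

One saddle point can be quoted as several correct numbers, so let us take the kinds of energy in turn. Zero-point energy comes first, with a 2.5 kcal/mol barrier above the reactant at its lowest located minimum, in electronic energy with zero-point energy at ωB97M-V/def2-TZVP//B3LYP-D3(BJ)/def2-SVP in the gas phase. Enthalpy comes next, with a 2.5 kcal/mol barrier above the reactant at its lowest located minimum, in enthalpy at ωB97M-V/def2-TZVP//B3LYP-D3(BJ)/def2-SVP in the gas phase. The harmonic treatment then yields a 2.4 kcal/mol barrier above the reactant at its lowest located minimum, in free energy (harmonic, 1 atm) at ωB97M-V/def2-TZVP//B3LYP-D3(BJ)/def2-SVP in the gas phase. With the low modes treated after Grimme, the climb comes out as a 2.5 kcal/mol barrier above the reactant at its lowest located minimum, in free energy (low modes after Grimme, 1 atm) at ωB97M-V/def2-TZVP//B3LYP-D3(BJ)/def2-SVP in the gas phase.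

The standard state of a free energy for a dissolved species is the reference concentration at which each species is counted, on a molar scale in place of the pressure scale of a gas. On that molar scale, the harmonic treatment yields a 2.4 kcal/mol barrier above the reactant at its lowest located minimum, in free energy (harmonic, 1 M) at ωB97M-V/def2-TZVP//B3LYP-D3(BJ)/def2-SVP in the gas phase. The Grimme treatment there yields a 2.5 kcal/mol barrier above the reactant at its lowest located minimum, in free energy (low modes after Grimme, 1 M) at ωB97M-V/def2-TZVP//B3LYP-D3(BJ)/def2-SVP in the gas phase.

Next, ask where the count starts. The minimum at the reactant end of the path is a starting point of its own. Counted from it, the step has a 2.1 kcal/mol barrier above the minimum at the reactant end of the path, in electronic energy at ωB97M-V/def2-TZVP//B3LYP-D3(BJ)/def2-SVP in the gas phase.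

Finally, let us see where the step leads. The path ends with a reaction energy that comes to -63.4 kcal/mol between the minima at the two ends of the path, in electronic energy at ωB97M-V/def2-TZVP//B3LYP-D3(BJ)/def2-SVP in the gas phase. The geometry level has a reaction energy that comes to -61.9 kcal/mol between the minima at the two ends of the path, in electronic energy at B3LYP-D3(BJ)/def2-SVP in the gas phase. The separated species show a reaction energy that comes to -60.0 kcal/mol between the separate, relaxed molecules of the two sides, in electronic energy at ωB97M-V/def2-TZVP//B3LYP-D3(BJ)/def2-SVP in the gas phase. The blind forecast of -65.0 kcal/mol for the reaction energy in electronic energy between the separate, relaxed molecules of the two sides at ωB97M-V/def2-TZVP//B3LYP-D3(BJ)/def2-SVP in the gas phase was 5.0 kcal/mol too low.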